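`CS[C:10]1=[CH:5][C@@H:4]2[O:2][C:11](=O)[C@@:6]1(Cl)[CH:1]=[CH:9]2`

I have two bonds to break, C6-C11 and C4-O2, and none to make: `CS[C:10]1=[CH:5][C@@H:4]2[O:2][C:11](=O)[C@@:6]1(Cl)[CH:1]=[CH:9]2>>O=[C:11]=[O:2].CS[c:10]1[c:6](Cl)[cH:1][cH:9][cH:4][cH:5]1`. I read the reactant atom by atom. C4 and C6 are the bridgeheads. Three bridges join them. One runs through C5 and C10, one through C9 and C1, and one through O2 and C11. C10 carries the methylthio group. C11 carries a carbonyl oxygen and is bound to O2, so that bridge is a lactone. C10-C5 and C1-C9 are double bonds as drawn. The atoms C4, C5, C10, C6, C1 and C9 make a six-membered carbon ring. Each bridgehead has four neighbours. C4 has O2, C5, C9 and a hydrogen. C6 has C11, C10, C1 and the chlorine.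

The step drawn here, read from left to right, is a retro-Diels-Alder loss of carbon dioxide from the bicyclic adduct of a 2-pyrone and an alkyne.

I count what leaves: C11, O2 and the carbonyl oxygen, as carbon dioxide. O2-C11 rises to a double bond. What remains is a benzene ring, with the methylthio group on C10 and the chlorine on C6, neighbours on that ring. C4 keeps C5, C9 and its hydrogen. C6 keeps C10, C1 and the chlorine.

Now I need energies and bond orders. Barriers are counted from the minimum at the reactant end of the path; unless something else is named they are given in electronic energy, in the gas phase, at B3LYP-D3(BJ)/def2-SVP. Also, by bond order is meant the Wiberg bond order in the IAO basis. The path has a single stage.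

Where does the transition state lie? The transition state lies at 34% of the stretch of the path in which the bonds change. I look at the bridgeheads C4 and C6 there. At 34% of the stretch of the path in which the bonds change the electronic energy at B3LYP-D3(BJ)/def2-SVP in the gas phase is 12.6 kcal/mol above the minimum at the reactant end of the path, with C6-C11 at 1.78 Å (bond order 0.62), C4-O2 at 1.91 Å (0.45).

How high is the climb? The calculation gives a barrier of 12.6 kcal/mol in electronic energy above the minimum at the reactant end of the path at B3LYP-D3(BJ)/def2-SVP in the gas phase. Beside it stands a barrier of 17.5 kcal/mol in electronic energy above the minimum at the reactant end of the path at ωB97M-V/def2-TZVP//B3LYP-D3(BJ)/def2-SVP in the gas phase.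

How far have the bond changes come at the transition state? Judged by how far the bond changes have come at the transition state, 39% on average (under 40% early, over 60% late), the transition state is early; the per cent of the stretch says where it lies on the way, which is another measure.

I stay with C11 and O2, the pair that leaves with the carbonyl oxygen. At 97% of the stretch of the path in which the bonds change the electronic energy at B3LYP-D3(BJ)/def2-SVP in the gas phase is 25.8 kcal/mol below the minimum at the reactant end of the path, with C6-C11 at 2.39 Å (bond order 0.07), C4-O2 at 2.34 Å (0.03). At 97% of that stretch the path is not yet at its end: the energy there lies 30.1 kcal/mol above the minimum at the product end of the path. For the whole step I note a -55.9 kcal/mol reaction energy in electronic energy between the minima at the two ends of the path at B3LYP-D3(BJ)/def2-SVP in the gas phase.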